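`C[C:2](C)=[CH2:4].CN(O)[C:3](=[O:9])[OH:8]`

Six atoms make up the ring in which the bonds change at the saddle point: H8, O8, C3, O9, C2 and C4. The step joins the alkene `[CH2:4]=[C:2](C)C` to the acid `CN(O)[C:3](=[O:9])[OH:8]` and delivers `CN(O)[C:3](=[O:8])[O:9][C:2](C)(C)[CH3:4]`. The drawn structures show what has to happen. O8-H8 breaks, C4-H8 forms, and C2-O9 forms as a new bond. C2-C4 drops to a single bond, C3-O9 drops to a single bond, and C3-O8 rises to a double bond. The methylene end C4 becomes a third methyl group on C2, so the product carries a tert-butyl group on O9.

The saddle point and the minima on both sides were optimised at B3LYP-D3(BJ)/def2-SVP in the gas phase. Every other level treated in this discussion is a single point on those geometries, so the structures stay as they are and only the energy is evaluated anew. How high is the barrier of this step? And how far does that number differ from level to level? Which level is right remains an open question in this comparison, which concerns these levels and this one saddle point.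

Unless something else is named, an energy here is an electronic energy at B3LYP-D3(BJ)/def2-SVP in the gas phase, and a barrier is counted from the separated molecules.

The first of the other two levels keeps the basis set of the geometry's own level. In electronic energy in the gas phase, the change from B3LYP-D3(BJ)/def2-SVP to B3LYP/def2-SVP//B3LYP-D3(BJ)/def2-SVP raises the barrier, counted from the separated molecules, by 5.4 kcal/mol. The second of them has another functional and another basis set. In electronic energy in the gas phase, the change from B3LYP-D3(BJ)/def2-SVP to M06-2X/def2-TZVP//B3LYP-D3(BJ)/def2-SVP raises the barrier, counted from the separated molecules, by 9.4 kcal/mol.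

What, then, are the barriers themselves? On the geometries optimised at B3LYP-D3(BJ)/def2-SVP, the saddle point's and those of the minima on both sides, the barrier in electronic energy above the separated molecules in the gas phase comes to 16.6 kcal/mol at B3LYP-D3(BJ)/def2-SVP, 21.9 kcal/mol at B3LYP/def2-SVP and 26.0 kcal/mol at M06-2X/def2-TZVP.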